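Let us begin with what the forecaster can see: the structures, the bonds that change, the level, the medium and the question asked. What it cannot see is any number from the calculation. We write the step on the board as it stands: `CCOC(=O)/[C:1]([CH3:2])=[CH:5]/[C:4](C)=[N:6]/C>>CCOC(=O)[C:1](=[CH2:2])/[CH:5]=[C:4](/C)[NH:6]C`.

As drawn, from left to right, this step is a [1,5] sigmatropic shift of hydrogen from a methyl group, cis to the imine carbon and facing the lone pair of nitrogen, to the nitrogen of a 1-azadiene, giving a dienamine.

We read the left side atom by atom. The ester group stands on C1, and C1 also carries the methyl carbon C2. C1 is joined by a double bond to C5, C5 is joined to C4, and C4 is joined by a double bond to N6, which bears its own methyl group. On the right side, the former H2 sits on N6, and the double bonds now lie between C2 and C1 and between C5 and C4. So one bond forms and one breaks: H2-N6 forms and H2-C2 breaks. As drawn, C2-C1 and C5-C4 each rise to a double bond, while C1-C5 and C4-N6 each drop to a single bond.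

Now we follow the forecaster's reasoning. The forecaster pictured H2, C2, C1, C5, C4 and N6 closing a cyclic arrangement. It expected H2 to sit roughly midway between the carbon it leaves and the nitrogen it joins. The forecaster reasoned that the ester should make the methyl hydrogens somewhat acidic. It judged that nitrogen would be a good acceptor of hydrogen. The forecaster concluded that neither end would be strongly favoured, and that the transition state should be balanced. On the height of the climb, the forecaster argued that a carbon-hydrogen bond would have to break and that the cyclic geometry would force the backbone to bend. It thought the nitrogen and the ester would lower that cost somewhat. It guessed a height for the barrier, a length for each of the two bonds to H2, and a central transition state.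

Now we turn to the calculation. Unless the sentence names something else, read every energy as free energy (low modes after Grimme, 1 M) at ωB97M-V/def2-TZVP on geometries from B3LYP-D3(BJ)/def2-SVP in the gas phase and every barrier as measured from the reactant at its lowest located minimum.

The optimised saddle point has a single imaginary frequency of 1792i cm-1, and the path has a single stage. How high is the climb? The calculation arrives at a 26.5 kcal/mol barrier in free energy (low modes after Grimme, 1 M) above the reactant at its lowest located minimum at ωB97M-V/def2-TZVP//B3LYP-D3(BJ)/def2-SVP in the gas phase. The blind forecast of 30.0 kcal/mol for the barrier in free energy (low modes after Grimme, 1 M) above the reactant at its lowest located minimum at ωB97M-V/def2-TZVP//B3LYP-D3(BJ)/def2-SVP in the gas phase came out 3.5 kcal/mol too high. The step as a whole carries a 5.1 kcal/mol reaction energy in free energy (low modes after Grimme, 1 M) between the reactant and the product, each at its lowest located minimum at ωB97M-V/def2-TZVP//B3LYP-D3(BJ)/def2-SVP in the gas phase.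

Next we take the two bonds to H2, starting on the carbon side, with H2-C2 measuring 1.10 Å at the reactant end of the path. The saddle point has H2-C2 measuring 1.38 Å at the transition state. The forecast of 1.36 Å for H2-C2 came out 0.02 Å too short, which counts as a hit. On the nitrogen side, the path closes with H2-N6 measuring 1.02 Å at the product end of the path, and the saddle point has H2-N6 measuring 1.32 Å at the transition state. The forecast of 1.36 Å for H2-N6 came out 0.04 Å too long, which counts as a hit. What does the imaginary mode do with these two bonds? H2-N6 makes up 53% of the stretching of the two forming and breaking bonds in the imaginary mode, and H2-C2 makes up 47% of the stretching of the two forming and breaking bonds in the imaginary mode.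

We move from geometry to electrons. Charges are IAO charges and bond orders are Wiberg bond orders in the IAO basis, at B3LYP-D3(BJ)/def2-SVP. For the migrating atom we write down H2 with a charge of 0.15 e at the reactant end of the path, and beside it H2 with a charge of 0.21 e at the transition state. The carbon it leaves shows C2 with a charge of -0.40 e at the reactant end of the path, and beside it C2 with a charge of -0.45 e at the transition state. The nitrogen it joins shows N6 with a charge of -0.28 e at the reactant end of the path, and beside it N6 with a charge of -0.26 e at the transition state.

The saddle point itself shows a bond order of 0.44 for H2-N6 and a bond order of 0.45 for H2-C2. In the backbone we read a bond order of 1.30 for C2-C1 and a bond order of 1.29 for C5-C4. Beside them stand a bond order of 1.46 for C1-C5 and a bond order of 1.51 for C4-N6. How far have the two bonds to H2 come? H2-N6 has covered 49% of the way to its product bond order, and H2-C2 has covered 53% of the way to its product bond order. On average the two forming and breaking bonds stand at 51% of their change in bond order, and the calculation adds a synchronicity of 0.97 at the transition state.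

Where on the path does the saddle point stand? The blind forecast that the transition state would be central holds: the transition state is central.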